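The question: which bonds change in this step, and what does the calculation give for its barrier?

In the drawn reaction, `CC[CH:2]=[O+:7][BH-:3](C)C>>CC[CH2:2][O:7][B:3](C)C`, C2 carries an ethyl group and one hydrogen, and O7 links it to B3, which carries two methyl groups and H3. As drawn, from left to right, this step is a hydride shift from boron to carbon in the Lewis adduct of a borane and a carbonyl compound.

The carbonyl part of the adduct is propanal, with C2 as its carbonyl carbon and O7 as its oxygen; the borane part is dimethylborane, with B3 as its boron. C2 is drawn double-bonded to O7, and it has three neighbours: the ethyl group, its hydrogen and O7. O7 has a formal positive charge and B3 a formal negative charge, and B3 has four neighbours: the two methyl groups, H3 and O7. C2 and B3 are both bonded to O7, so H3 passes between two atoms that share one neighbour. Neither species contains a ring, and both hold the same atoms; nothing joins or leaves.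

One bond forms and one breaks. H3-C2 forms, and B3-H3 breaks. C2-O7 drops to a single bond. B3-O7 is drawn as a single bond on both sides of the arrow. The methyl groups on B3 and the ethyl group on C2 keep their drawn bonds throughout. The product has a new carbon-hydrogen bond at C2, which now bears two hydrogens, the ethyl group and O7, and B3 now bears three groups, the two methyl groups and O7. B3 and O7 are neutral as drawn.

On geometries from B3LYP-D3(BJ)/def2-SVP throughout: electronic energies in the gas phase, with barriers from the reactant at its lowest located minimum. At B3LYP/def2-SVP this step's barrier is 13.9 kcal/mol, at B3LYP-D3(BJ)/def2-SVP 12.8 kcal/mol: a move by -1.1 kcal/mol. Of its class 151 steps are computed alike: for them that move has a median of -1.0 kcal/mol, and eight of ten lie between -1.8 kcal/mol and -0.5 kcal/mol: this step lies inside that span. For a next step of this class computed alike: add the class's median to the barrier at B3LYP/def2-SVP and allow for 0.8 kcal/mol: in eight of ten or more of these steps the sum lay that near the barrier at B3LYP-D3(BJ)/def2-SVP. On this step itself 13.9 kcal/mol with the median added gives 12.9 kcal/mol, 0.1 kcal/mol from the 12.8 kcal/mol at B3LYP-D3(BJ)/def2-SVP: within that allowance; taken as it is, the barrier at B3LYP/def2-SVP misses that at B3LYP-D3(BJ)/def2-SVP by 1.1 kcal/mol; this step is itself among the 151 steps counted.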